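Two bonds have to break in `c1ccc(C[C@H]2C[C@H:2]3[CH:9]=[CH:3][C@@H:7]2[N:4]=[N:5]3)cc1>>c1ccc(C[C@H]2C[CH:2]=[CH:9][CH:3]=[CH:7]2)cc1.[N:5]#[N:4]`: C2-N5 and N4-C7, the links that hold the nitrogen pair on the carbon framework. In the reactant, a double bond joins N4 and N5, and each nitrogen is attached to one carbon, N5 to C2 and N4 to C7. Three connections run between C2 and C7: the nitrogen pair, the double bond between C9 and C3, and a two-carbon stretch made of a methylene group on C2 and a ring carbon on C7. That ring carbon carries the benzyl group, the one substituent on the framework, and its neighbour C7 is a reacting atom. Each of C2, C9, C3 and C7 bears one hydrogen. Of the three six-membered rings that can be traced in the reactant's bicyclic core, one is all carbon and two contain the nitrogen pair. The nitrogen pair leaves as dinitrogen: N5-N4, drawn double in the reactant, is a triple bond in the product. C2-C9 rises to a double bond, C7-C3 rises to a double bond, and C3-C9 drops to a single bond. The new feature of the carbon product is a pair of double bonds separated by one single bond, and C2 and C7 now bear no nitrogen.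

We have computed 49 reactions of this reaction's class ourselves and counted them into a card (the numbers of one class's reactions, counted together); as drawn, each of them is a retro-Diels-Alder loss of dinitrogen from the bridged adduct of an azine and an alkene or allene; without exception they start from the adduct of 3-methyl-1,2,4,5-tetrazine, pyridazine or a 1,2,4-triazine, and a monosubstituted alkene, an (E)-1,2-disubstituted alkene, a 1,1-disubstituted or trisubstituted alkene, or a cyclopropene; in all they have 14 to 17 non-hydrogen atoms. At ωB97M-V/def2-TZVP//B3LYP-D3(BJ)/def2-SVP in the gas phase, all energies are electronic; a barrier counts from the minimum at the reactant end of the path. Eight of ten barriers of the card lie between 9.3 kcal/mol and 12.3 kcal/mol; the median is 11.2 kcal/mol. Tried on its own members, each left out in turn, the median of the others misses the calculated barrier by 1.3 kcal/mol on the mean; 88% of these estimates lie within two kcal/mol. The estimate for this reaction is 11.2 kcal/mol: the median of the members beside it. Computed for this reaction itself, the barrier is 9.8 kcal/mol. This barrier lies inside the span in which eight of ten of the card's barriers lie. The estimate is 1.4 kcal/mol too high; this miss is about as large as the card's mean error, 1.3 kcal/mol. The card tells the two breaking bonds by their length: in each of its reactions the shorter one and the longer one; at the saddle point, the shorter breaking bond (C2-N5 here) spans 1.77 Å to 1.82 Å over the card's middle eight tenths, is estimated at 1.80 Å and calculated at 1.81 Å; the longer breaking bond (N4-C7 here) spans 1.81 Å to 1.86 Å over the card's middle eight tenths, is estimated at 1.83 Å and calculated at 1.83 Å.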